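The step is drawn as `Cn1cnc([N+](=O)[O-])c1/C=C1\Oc2c(ccc[c:4]2[Br:2])C1=O.[Cu:1]<-1([N:3]2CCCC2=O)<-[n]2c(cc(C(C)(C)C)cc2)-c2[n]1ccc(c2)C(C)(C)C>>[Cu:1]<-1([Br:2])(<-[n]2c(-c3[n]1ccc(c3)C(C)(C)C)cc(cc2)C(C)(C)C)([c:4]1c2O/C(=C\c3c([N+](=O)[O-])ncn3C)C(=O)c2ccc1)[N:3]1C(CCC1)=O`. The walk starts at the methyl group on the nitrogen of the nitroimidazole and passes through an alkene link to a benzofuranone. The benzene ring of that core carries Br2 on C4, beside the carbon that holds the ring oxygen. From Br2 the walk crosses to the other partner and ends at Cu1. The ligands on Cu1 at the start include di-tert-butylbipyridine and a deprotonated pyrrolidinone. An arrow in the drawing is a bond whose two electrons come from the ligand. The two molecules make up one complex at the start. What happens here is the cleavage of an aryl-halogen bond at a neutral copper complex, an oxidative addition. As drawn, Cu1-C4 and Cu1-Br2 form while C4-Br2 breaks. A neural network potential named OrbMol v2 gave structures and energies. All three points were computed with paired spins, as a singlet.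

The forecaster saw the drawing, the kind of step, the method and a note on the starting form, but no number. The forecaster began with an electron-rich copper centre, whose rigid bipyridine chelate and anionic amide nitrogen N3 pushed charge onto Cu1, yet the climb to copper(III) still looked costly and the barrier substantial. It judged that the tert-butyl groups sat too far off to offer more than slight donation and dispersion. The ketone on the aryl ring seemed a small help through a lower carbon-bromine antibonding level, while the ring oxygen beside C4 donated electrons, added some crowding and perhaps offered a weak contact to the metal. It reasoned that the nitroimidazole arm was too remote to matter, apart from long-range attraction in the starting complex, which deepened the zero and lifted the barrier a little. The product was pictured as a crowded copper(III) species in which strong new bonds almost repaid the broken carbon-bromine bond, with gas-phase copper(III) left somewhat uphill. The forecaster expected the saddle point to be a three-centred, fairly late arrangement, with the bond from Cu1 to C4 almost formed, C4-Br2 well stretched and Br2 already leaning toward Cu1.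

OrbMol v2 imitates ωB97M-V/def2-TZVPD, and a small network trained at that level on similar steps corrected its electronic energies. The electronic energies hold no zero-point energy. Barriers count from the starting form, as gas-phase electronic energy. The calculation gives the step a 30.9 kcal/mol barrier. Only one starting conformer and arrangement of the partners was followed. At the start the aryl halide lies beside the complex and is not bound to Cu1, so the barrier holds its whole approach. For the barrier the guess stood at 24.0 kcal/mol, 6.9 kcal/mol too low. Counted from the start, the final form is 18.1 kcal/mol higher, which leaves a return barrier of 12.8 kcal/mol. On the end minus the start the forecaster offered 5.0 kcal/mol, which is 13.1 kcal/mol too low.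

Around Cu1 the final form holds C4, Br2, N3 and the pair of bipyridine nitrogens. C4-Br2 moves from 1.89 Å in the starting form to 2.21 Å at the top of the barrier and to 2.92 Å in the final form. The guess for C4-Br2 at the saddle, 2.20 Å, turned out 0.01 Å too short. At the top of the barrier Cu1-C4 is 2.06 Å, in the final form 1.89 Å. The guess for Cu1-C4 in the transition structure, 1.98 Å, ended up 0.08 Å too short. Cu1-Br2 is 2.40 Å at the top of the barrier and 2.32 Å in the final form, and at the top of the barrier the angle C4-Cu1-Br2 is 59°, in the final form 87°. At the top of the barrier Cu1-N3 is 1.95 Å, in the final form 1.88 Å, and at the top of the barrier the angle N3-Cu1-C4 is 93°, in the final form 85°. Copper holds one nitrogen of the chelating ligand only loosely at the end of this step.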